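`C[C:1](=[CH2:4])/[CH:3]=[CH:6]/Cl.N#C[C:5]#[CH:2]`

Before trusting any barrier, ask what is being crossed. At the saddle point the reacting atoms C1, C3, C6, C2, C5 and C4 form a ring of six. The diene `[CH2:4]=[C:1](C)/[CH:3]=[CH:6]/Cl` carries a methyl group on C1 and a chlorine on C6; its ends are C4 and C6. The alkyne `[CH:2]#[C:5]C#N` has a cyano group on C5 and a hydrogen on C2. Written with labels, the step is `C[C:1](=[CH2:4])/[CH:3]=[CH:6]/Cl.N#C[C:5]#[CH:2]>>C[C:1]1=[CH:3][C@H:6](Cl)[CH:2]=[C:5](C#N)[CH2:4]1`.

What has to happen can be read from the drawing. C4-C5 forms and C6-C2 forms, which closes the carbocycle of `C[C:1]1=[CH:3][C@H:6](Cl)[CH:2]=[C:5](C#N)[CH2:4]1`. C4-C1 drops to a single bond, C3-C6 drops to a single bond, and C1-C3 rises to a double bond. The triple bond C5-C2 is drawn as a double bond in the product. The chlorine ends up on a carbon with four different neighbours, and the cyano group stays on C5.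

How high is the saddle point, and against what zero? A convention has to come in here: barriers are counted from the separated molecules; unless something else is named they are given in electronic energy, in the gas phase, at B3LYP-D3(BJ)/def2-SVP. The saddle point and the minima on both sides were optimised at that level; every other level is a single point on those geometries. With this settled, the optimised structures yield a barrier of 14.1 kcal/mol in electronic energy above the separated molecules at B3LYP-D3(BJ)/def2-SVP in the gas phase.

What does the number become when the level is exchanged? Take the levels by name, one after another. The dispersion term left out and the basis set kept, the single points bring a barrier of 21.8 kcal/mol in electronic energy above the separated molecules at B3LYP/def2-SVP//B3LYP-D3(BJ)/def2-SVP in the gas phase. With the other basis set, the result is a barrier of 20.9 kcal/mol in electronic energy above the separated molecules at B3LYP/6-31G(d)//B3LYP-D3(BJ)/def2-SVP in the gas phase. The dispersion term restored in that basis set, the computed value is a barrier of 13.3 kcal/mol in electronic energy above the separated molecules at B3LYP-D3(BJ)/6-31G(d)//B3LYP-D3(BJ)/def2-SVP in the gas phase.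

How large is each shift against the geometry's own level? As for the dispersion term, at B3LYP-D3(BJ)/def2-SVP, in electronic energy, the D3(BJ) dispersion term lowers the barrier, counted from the separated molecules, by 7.7 kcal/mol. For the next level in the same order, going from B3LYP-D3(BJ)/def2-SVP to B3LYP/6-31G(d)//B3LYP-D3(BJ)/def2-SVP, in electronic energy in the gas phase, raises the barrier, counted from the separated molecules, by 6.8 kcal/mol. Finally, going from B3LYP-D3(BJ)/def2-SVP to B3LYP-D3(BJ)/6-31G(d)//B3LYP-D3(BJ)/def2-SVP, in electronic energy in the gas phase, moves the barrier, counted from the separated molecules, by 0.8 kcal/mol, which counts as about the same.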